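`CC/[N:7]=[C:4](\C)[O:6][C:8](=O)c1cccnc1`

N7-C8 has to form and O6-C8 has to break, and the whole step hangs on those two bonds. The step as drawn is `CC/[N:7]=[C:4](\C)[O:6][C:8](=O)c1cccnc1>>CC[N:7]([C:4](C)=[O:6])[C:8](=O)c1cccnc1`. As drawn, from left to right, this step is a Mumm rearrangement. On the left, C8 is a carbonyl carbon that carries a pyridine ring and is tied to the rest of the molecule through O6. N7 bears an ethyl group and is double-bonded to C4, which also bears a methyl group. On the right, C8 is bonded to N7. O6-C8 breaks, N7-C8 forms, C4-O6 rises to a double bond and C4-N7 drops to a single bond. The carbonyl group with its ring has passed from oxygen to nitrogen.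

What has to be known first is how high the saddle point between these two structures stands. But a height means nothing until it is clear what is being quoted, and against what. For this text the terms are these: what follows is electronic energy at ωB97M-V/def2-TZVP on geometries from B3LYP-D3(BJ)/def2-SVP in the gas phase, with each barrier counted from the reactant at its lowest located minimum, wherever nothing else is named. The calculation places the saddle point at a barrier of 21.7 kcal/mol above the reactant at its lowest located minimum, in electronic energy at ωB97M-V/def2-TZVP//B3LYP-D3(BJ)/def2-SVP in the gas phase.

That number counts no vibrations at all. What stands once the zero-point motion of the molecule enters? The step shows a barrier of 20.5 kcal/mol above the reactant at its lowest located minimum, in electronic energy with zero-point energy at ωB97M-V/def2-TZVP//B3LYP-D3(BJ)/def2-SVP in the gas phase. And when the thermal terms come in as well? The same saddle point stands at a barrier of 20.4 kcal/mol above the reactant at its lowest located minimum, in enthalpy at ωB97M-V/def2-TZVP//B3LYP-D3(BJ)/def2-SVP in the gas phase.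

A sceptic asks next for the free energy. Treated harmonically, the step has a barrier of 21.2 kcal/mol above the reactant at its lowest located minimum, in free energy (harmonic, 1 atm) at ωB97M-V/def2-TZVP//B3LYP-D3(BJ)/def2-SVP in the gas phase. How much hangs on the low modes, the part of that treatment most open to question? Handled separately, they give a barrier of 20.9 kcal/mol above the reactant at its lowest located minimum, in free energy (low modes after Grimme, 1 atm) at ωB97M-V/def2-TZVP//B3LYP-D3(BJ)/def2-SVP in the gas phase.

One choice remains to be examined. The standard state of a free energy for dissolved species is the reference concentration at which each species is counted. What does the harmonic number read on that reference? The calculation returns a barrier of 21.2 kcal/mol above the reactant at its lowest located minimum, in free energy (harmonic, 1 M) at ωB97M-V/def2-TZVP//B3LYP-D3(BJ)/def2-SVP in the gas phase. The low-mode treatment on the same reference gives a barrier of 20.9 kcal/mol above the reactant at its lowest located minimum, in free energy (low modes after Grimme, 1 M) at ωB97M-V/def2-TZVP//B3LYP-D3(BJ)/def2-SVP in the gas phase.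

Where, then, does the step lead? The path has a reaction energy of -16.6 kcal/mol between the minima at the two ends of the path, in electronic energy at B3LYP-D3(BJ)/def2-SVP in the gas phase. It also has a reaction energy of -14.9 kcal/mol between the minima at the two ends of the path, in electronic energy at ωB97M-V/def2-TZVP//B3LYP-D3(BJ)/def2-SVP in the gas phase.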